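Start with what is drawn. In `C[N:7]([CH2:5][CH:4]=[CH2:2])[C:6](c1ccccn1)=[CH2:1]` the nitrogen N7 carries a methyl group, an allyl group through C5, and the vinyl carbon C6. C6 in turn bears a pyridyl ring and the terminal methylene C1. The allyl chain runs from C5 through C4 to the terminal methylene C2. In `C/[N:7]=[C:6](/c1ccccn1)[CH2:1][CH2:2][CH:4]=[CH2:5]` the allyl group has left nitrogen. C1-C2 forms and N7-C5 breaks. C6-N7 rises to a double bond and C1-C6 drops to a single bond. C5-C4 rises to a double bond and C4-C2 drops to a single bond. At the transition state the reacting atoms form a ring of six atoms in a chair.

How high would one put the climb from the drawing alone? The forecaster reasoned that the nitrogen lone pair weakens the allylic bond to nitrogen, so the barrier should lie below that of an all-carbon analogue. It reasoned that the pyridyl ring would conjugate with the double bond on both sides and would spread charge at the saddle point. The methyl group on nitrogen was thought to cost nothing much in the chair. The forecaster argued that the barrier would still not be trivial, since some bond breaking should be needed while the new bond is still weak. For the reaction energy, the forecaster expected a clear release of energy, since trading the enamine for an imine conjugated with the pyridyl ring should be a net gain.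

Now the numbers, and a word on convention: what follows is electronic energy at ωB97M-V/def2-TZVP on geometries from B3LYP-D3(BJ)/def2-SVP in the gas phase wherever nothing else is named, with each barrier counted from the reactant at its lowest located minimum. The calculation gives a 33.9 kcal/mol barrier in electronic energy above the reactant at its lowest located minimum at ωB97M-V/def2-TZVP//B3LYP-D3(BJ)/def2-SVP in the gas phase. On the height of the climb, the blind forecast of 27.0 kcal/mol for the barrier in electronic energy above the reactant at its lowest located minimum at ωB97M-V/def2-TZVP//B3LYP-D3(BJ)/def2-SVP in the gas phase came out 6.9 kcal/mol too low. The product side comes out with a -10.0 kcal/mol reaction energy in electronic energy between the separate, relaxed molecules of the two sides at ωB97M-V/def2-TZVP//B3LYP-D3(BJ)/def2-SVP in the gas phase. The blind forecast of -15.0 kcal/mol for the reaction energy in electronic energy between the separate, relaxed molecules of the two sides at ωB97M-V/def2-TZVP//B3LYP-D3(BJ)/def2-SVP in the gas phase came out 5.0 kcal/mol too low.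

That barrier is one of several correct figures for the same saddle point. Zero-point energy is the vibrational energy that a molecule keeps even at absolute zero. With it included, going from electronic energy to electronic energy with zero-point energy at B3LYP-D3(BJ)/def2-SVP in the gas phase moves the barrier, counted from the reactant at its lowest located minimum, by 0.9 kcal/mol, which counts as about the same. One kind of energy further, going from electronic energy to enthalpy at B3LYP-D3(BJ)/def2-SVP in the gas phase lowers the barrier, counted from the reactant at its lowest located minimum, by 1.4 kcal/mol. The harmonic free energy yields a 34.4 kcal/mol barrier in free energy (harmonic, 1 atm) above the reactant at its lowest located minimum at ωB97M-V/def2-TZVP//B3LYP-D3(BJ)/def2-SVP in the gas phase. With the other treatment of the low modes and the other standard state, the same saddle point shows a 33.8 kcal/mol barrier in free energy (low modes after Grimme, 1 M) above the reactant at its lowest located minimum at ωB97M-V/def2-TZVP//B3LYP-D3(BJ)/def2-SVP in the gas phase.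

The starting point of the count is the remaining choice. Followed back along the path, the saddle point leads to a minimum of its own, and counting from there the result is a 32.8 kcal/mol barrier in electronic energy above the minimum at the reactant end of the path at ωB97M-V/def2-TZVP//B3LYP-D3(BJ)/def2-SVP in the gas phase.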